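I have one drawing in front of me: `Clc1ccccc1-[n:2]1[n:5][n:7][c:9](-c2ccccc2)[n:8]1>>Clc1ccccc1[N-:2][N+:8]#[C:9]c1ccccc1.[N:5]#[N:7]`.

The step drawn here, read from left to right, is a loss of dinitrogen from a 2,5-disubstituted tetrazole to a nitrile imine.

The forecaster reasoned that an intact delocalised ring would have to open into a reactive dipole. I read the drawing myself before I follow that thought. The ring has five atoms: N2, N5, N7, C9 and N8. N2 carries the chlorophenyl group. C9 carries the phenyl group. N8 sits between N2 and C9. N5 and N7 are neighbours in the ring. Two bonds break, C9-N7 and N2-N5. N5 and N7 leave as dinitrogen. N2, N8 and C9 stay joined in the other product, with a triple bond between N8 and C9, a formal negative charge on N2 and a formal positive charge on N8. Good. The drawing is clear, and I commit to that reading.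

Now the price of the step. The forecaster argued that the opening would cost the ring its delocalization energy. It judged that the new dinitrogen triple bond would pay back only part of that cost. It thought the two aryl groups would conjugate with the forming dipole and ease the climb somewhat. The ring should still need a strong thermal push. The forecaster guessed one figure for the barrier from that balance.

Next, the shape of the saddle point. The forecaster judged C9-N7 to be the weaker and more polarizable of the two ring bonds, but it was mistaken about their strength: the nitrogen-nitrogen bond N2-N5 is the weaker one. It expected C9 to be starting its triple bond to N8 at the saddle point. So it expected C9-N7 to be stretched further, while N2-N5 should trail somewhat. The forecaster guessed one distance for each bond. It reasoned that the step would take in energy overall. It expected a near-linear dipole and a shortened N5-N7 distance to be developing already. The forecaster concluded that the transition state would be late, closer to the separating fragments than to the intact ring.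

Now I open the calculation and take the items in turn. One convention comes first. Unless something else is named, an energy here is an enthalpy at ωB97M-V/def2-TZVP on geometries from B3LYP-D3(BJ)/def2-SVP in the gas phase, and a barrier is counted from the reactant at its lowest located minimum.

I start with the two ends of the step, where the calculation has a 15.8 kcal/mol reaction energy in enthalpy between the separate, relaxed molecules of the two sides at ωB97M-V/def2-TZVP//B3LYP-D3(BJ)/def2-SVP in the gas phase.

Then the climb itself. The step faces a barrier of 42.0 kcal/mol in enthalpy above the reactant at its lowest located minimum at ωB97M-V/def2-TZVP//B3LYP-D3(BJ)/def2-SVP in the gas phase. The blind forecast of 38.0 kcal/mol for the barrier in enthalpy above the reactant at its lowest located minimum at ωB97M-V/def2-TZVP//B3LYP-D3(BJ)/def2-SVP in the gas phase came out 4.0 kcal/mol too low.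

Next, C9-N7. The optimised structures have C9-N7 measuring 1.37 Å at the reactant end of the path and C9-N7 measuring 1.76 Å at the transition state. The forecast of 2.15 Å for C9-N7 came out 0.39 Å too long.

Then N2-N5. In the calculation I find N2-N5 measuring 1.34 Å at the reactant end of the path and N2-N5 measuring 2.24 Å at the transition state. The forecast of 1.95 Å for N2-N5 came out 0.29 Å too short.

For the remaining questions I need a yardstick. By bond order is meant the Wiberg bond order in the IAO basis, by charge the IAO charge, at B3LYP-D3(BJ)/def2-SVP.

The two fragments are taking shape, with a C9-N8 bond order of 1.84 at the transition state and an N5-N7 bond order of 2.54.

Now the atoms. I follow N2 along the path: 0.14 e on N2 at the reactant end of the path and -0.18 e on N2 at the transition state. I follow N7 the same way: -0.21 e on N7 at the reactant end of the path and -0.03 e on N7 at the transition state.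

Is the path broken into parts? The path runs in one stage.

And the sequence of the two breaking bonds? Along the path N2-N5 changes before C9-N7.

Last, how far the two breaking bonds have come. The bond order of N2-N5 at the transition state, 0.27, is smaller than that of C9-N7, 0.54. Put as progress, C9-N7 stands at 59% of its change in bond order at the transition state, and N2-N5 stands at 79% of its change in bond order. I also note a synchronicity of 0.86 at the transition state. On average the two breaking bonds stand at 69% of their change in bond order at the transition state. The blind forecast that the transition state would be late holds: this is a late transition state.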